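`FC(F)(F)[C:9]1=[CH:6][C@H:7](Oc2ccccc2)[O:5]1`

Start with what you can read off the drawing, before any number comes in. The reactant holds a ring of four atoms, one of them an oxygen. C9 carries the trifluoromethyl group; it is joined to O5 by a single bond and to C6 by a double bond. Next to it, C6 carries one hydrogen and is joined to C7 by a single bond. C7 carries one hydrogen and the phenoxy group, and it closes the ring through O5. So the ring oxygen bridges the carbon with the trifluoromethyl group and the carbon with the phenoxy group. Here is the reaction as drawn, with the labels you will need: `FC(F)(F)[C:9]1=[CH:6][C@H:7](Oc2ccccc2)[O:5]1>>FC(F)(F)[C:9](/[CH:6]=[CH:7]/Oc1ccccc1)=[O:5]`

As drawn, from left to right, this step is a four-electron ring opening of a 2H-oxete.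

Now compare the two sides. One bond breaks, and that is O5-C7. C9-C6 drops to a single bond. O5-C9 rises to a double bond. C6-C7 rises to a double bond. On the right-hand side, then, C9 is a ketone carbon bearing the trifluoromethyl group, and the phenoxy group is still on C7, at the end of a chain of atoms: O5, C9, C6, C7. The ring is gone.

You need two conventions for the numbers. Here the level is B3LYP-D3(BJ)/def2-SVP in the gas phase, energies are told in electronic energy and a barrier is measured from the minimum at the reactant end of the path, save where something else is named, and the bond orders are of Wiberg's kind, in the IAO basis. The path runs in one stage. Keep your eye on O5-C7 from here on, the one bond that is drawn as lost.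

How long is O5-C7 partway up the climb? Once 23% of the stretch of the path in which the bonds change lies behind, the electronic energy at B3LYP-D3(BJ)/def2-SVP in the gas phase has come to 6.2 kcal/mol above the minimum at the reactant end of the path; O5-C7 measures 1.73 Å (bond order 0.66).

Where does the transition state lie? The transition state is reached at 51% of the stretch of the path in which the bonds change.

How high is it? In the calculation the climb comes out as a barrier of 9.2 kcal/mol above the minimum at the reactant end of the path, in electronic energy at B3LYP-D3(BJ)/def2-SVP in the gas phase. Beside it stands a barrier of 12.1 kcal/mol above the minimum at the reactant end of the path, in electronic energy at ωB97M-V/def2-TZVP//B3LYP-D3(BJ)/def2-SVP in the gas phase.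

How far has the breaking bond changed at that saddle point? At the transition state the breaking bond stands at 52% of its change in bond order; under 40% counts as early and over 60% as late, so it is central; the per cent of the stretch measures something else, the place on the way.

At what place on the path is O5-C7 midway through its change? O5-C7 has made half of its change by 49% of the stretch of the path in which the bonds change.

What remains of O5-C7 on the other side of the saddle point? Once 100% of the stretch of the path in which the bonds change lies behind, the electronic energy at B3LYP-D3(BJ)/def2-SVP in the gas phase has come to 0.4 kcal/mol above the minimum at the reactant end of the path; O5-C7 measures 2.35 Å (bond order 0.11).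

At 100% of that stretch the path is not yet at its end: the energy there lies 30.9 kcal/mol above the minimum at the product end of the path. The calculation gives a reaction energy of -30.5 kcal/mol between the minima at the two ends of the path, in electronic energy at B3LYP-D3(BJ)/def2-SVP in the gas phase.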